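Two bonds have to be made in `O=C1CC[N+:3](=[CH2:5])[N-:8]1.C[CH:6]=[O:7]>>C[C@H:6]1[CH2:5][N:3]2CCC(=O)[N:8]2[O:7]1`: C5-C6 and N8-O7. On the left stands a five-membered ring with N3 and N8 next to each other. The methylene end C5 is double-bonded to N3, which carries the plus charge, and the minus charge sits on N8, beside the ring carbonyl. The partner is an aldehyde, with C6 bearing a methyl group and double-bonded to O7. C5-N3 drops to a single bond and C6-O7 drops to a single bond. As drawn, the product has a new five-membered ring of N3, C5, C6, O7 and N8, which shares two atoms, N3 and N8, with the old ring. The step drawn here, read from left to right, is a 1,3-dipolar cycloaddition of an azomethine imine to a carbonyl group. This way round is computed here as a rival to the other one; whether partners of these two kinds take it in an experiment is not said here.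

What I want from a calculation is the price of the step, and a sense of how much that price depends on the method. The saddle point, which has the exo shape, and the minima on both sides were optimised at B3LYP-D3(BJ)/def2-SVP in gas phase. Every other level is a single point on those geometries. How high is the barrier, and how far apart do the levels land?

For the numbers, unless something else is named, an energy here is an electronic energy at B3LYP-D3(BJ)/def2-SVP in the gas phase, and a barrier is counted from the separated molecules. On that footing the step needs a barrier of 16.8 kcal/mol in electronic energy above the separated molecules at B3LYP-D3(BJ)/def2-SVP in the gas phase. The first single point brings a barrier of 21.0 kcal/mol in electronic energy above the separated molecules at B3LYP/6-31G(d)//B3LYP-D3(BJ)/def2-SVP in the gas phase. The second one has a barrier of 17.5 kcal/mol in electronic energy above the separated molecules at M06-2X/6-31G(d)//B3LYP-D3(BJ)/def2-SVP in the gas phase. Then comes a barrier of 19.6 kcal/mol in electronic energy above the separated molecules at ωB97X-D/6-311+G(d,p)//B3LYP-D3(BJ)/def2-SVP in the gas phase.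

What about the two ends of the path? For the overall change, the geometry's own level gives a reaction energy of 11.0 kcal/mol in electronic energy between the separate, relaxed molecules of the two sides at B3LYP-D3(BJ)/def2-SVP in the gas phase. The first single point has a reaction energy of 15.4 kcal/mol in electronic energy between the separate, relaxed molecules of the two sides at B3LYP/6-31G(d)//B3LYP-D3(BJ)/def2-SVP in the gas phase. The second one shows a reaction energy of 3.0 kcal/mol in electronic energy between the separate, relaxed molecules of the two sides at M06-2X/6-31G(d)//B3LYP-D3(BJ)/def2-SVP in the gas phase. The third one comes to a reaction energy of 9.5 kcal/mol in electronic energy between the separate, relaxed molecules of the two sides at ωB97X-D/6-311+G(d,p)//B3LYP-D3(BJ)/def2-SVP in the gas phase.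

Back to the barrier, which is the number I care about when planning a reaction, and to each single point set against the geometry's own level. Taking them in the same order, in electronic energy in the gas phase, the change from B3LYP-D3(BJ)/def2-SVP to B3LYP/6-31G(d)//B3LYP-D3(BJ)/def2-SVP raises the barrier, counted from the separated molecules, by 4.2 kcal/mol. Next, in electronic energy in the gas phase, the change from B3LYP-D3(BJ)/def2-SVP to M06-2X/6-31G(d)//B3LYP-D3(BJ)/def2-SVP moves the barrier, counted from the separated molecules, by 0.7 kcal/mol, which counts as about the same. Finally, in electronic energy in the gas phase, the change from B3LYP-D3(BJ)/def2-SVP to ωB97X-D/6-311+G(d,p)//B3LYP-D3(BJ)/def2-SVP raises the barrier, counted from the separated molecules, by 2.8 kcal/mol.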